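`CCC[C:6]#[N+:9][S-:5].c1cncc([C:2]#[CH:7])c1>>CCC[c:6]1[n:9][s:5][c:2](-c2cccnc2)[cH:7]1`

`COC(=O)C[C:6]#[N+:9][S-:5].c1cncc([C:2]#[CH:7])c1>>COC(=O)C[c:6]1[n:9][s:5][c:2](-c2cccnc2)[cH:7]1`

Read from left to right, both reactions drawn here are of one class: each is a 1,3-dipolar cycloaddition of a nitrile sulfide to an alkyne.

The alkyne is the same in the propyl member and in the (methoxycarbonyl)methyl member: a pyridine ring carries, meta to its ring nitrogen, an ethynyl group whose inner carbon is C2 and whose terminal carbon, C7, bears a hydrogen. The reacting unit of the other molecule is also the same: a nitrile sulfide, in which C6 is triple-bonded to N9 and N9 is singly bonded to S5, with a formal positive charge on N9 and a formal negative charge on S5. Two bonds form in each reaction: C6-C7 joins the carbon end of the nitrile sulfide to the terminal alkyne carbon, and S5-C2 joins its sulfur end to the alkyne carbon that bears the pyridine ring. No bond breaks as drawn; C6-N9 and C7-C2, each triple in a reactant, are drawn as ring bonds in the product. The one group that is changed stands directly on C6, an atom that forms a new bond: the propyl member has an unbranched three-carbon chain there, and the (methoxycarbonyl)methyl member has a methylene carbon that carries a methyl ester group. Each product is an isothiazole, a five-membered ring of one sulfur, one nitrogen and three carbons. Its ring runs through S5, N9, C6, C7 and C2: C6 carries the changed group, C7 carries a hydrogen and C2 carries the pyridine ring.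

Two barriers that lie 1.0 kcal/mol or less apart count as too close to call; each structure is the one optimised at B3LYP-D3(BJ)/def2-SVP, whatever the level of its energy; electronic energy and the gas phase apply to every barrier here; the zero of both barriers is the separated molecules. At B3LYP-D3(BJ)/def2-SVP, the propyl member has a barrier of 5.8 kcal/mol and the (methoxycarbonyl)methyl member one of 4.1 kcal/mol; between the two lies a gap of 1.7 kcal/mol, the (methoxycarbonyl)methyl member being the lower. At ωB97M-V/def2-TZVP the barrier is 11.5 kcal/mol for the propyl member and 10.2 kcal/mol for the (methoxycarbonyl)methyl member: the (methoxycarbonyl)methyl member has the lower barrier, by 1.3 kcal/mol. The barriers move by +5.7 kcal/mol for the propyl member and by +6.1 kcal/mol for the (methoxycarbonyl)methyl member between B3LYP-D3(BJ)/def2-SVP and ωB97M-V/def2-TZVP; the (methoxycarbonyl)methyl member's barrier less the propyl member's makes a gap of -1.7 kcal/mol before the change and of -1.3 kcal/mol after, a move of 0.4 kcal/mol. Taking the counted pairs of the class together, 343 pairs of 273 reactions, a barrier's move has a median size of 3.8 kcal/mol, a gap's move one of 0.3 kcal/mol, and eight of ten gaps move by no more than 0.7 kcal/mol; the order that is called at B3LYP-D3(BJ)/def2-SVP, in 116 pairs, stands at ωB97M-V/def2-TZVP in 96, is turned round in none and is too close to call in 20; this pair is one of those counted. When a further pair of the class is taken up, the gap at ωB97M-V/def2-TZVP is usually found within 0.7 kcal/mol of the gap at B3LYP-D3(BJ)/def2-SVP; a single barrier is another matter: its median move, 3.8 kcal/mol, is at least twice the gap's, 0.3 kcal/mol; the 0.7 kcal/mol comes from the spread of the gaps' moves and says nothing of the error of either level. This pair's own move of the gap, 0.4 kcal/mol, lies within the 0.7 kcal/mol that covers eight cases of ten; the pair's order holds: the (methoxycarbonyl)methyl member has the lower barrier at B3LYP-D3(BJ)/def2-SVP and at ωB97M-V/def2-TZVP.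

How often such an estimate holds was counted on some computed cases of the class; for further cases it may hold less often.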